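What barrier does the step `C[Si](C)(C)C[C:3]1=[C:10](Cl)[C:2](=[O:8])[C:6](=[O:7])[N:4]1C>>C[Si](C)(C)C/[C:3](=[N:4]\C)[C:10](Cl)=[C:2]=[O:8].[C-:6]#[O+:7]` face, and what does its transition state look like?

On seeing these structures the forecaster reasoned that the weak link of the ring should be C6-C2, a bond joining two carbonyl carbons. The step drawn here, read from left to right, is a loss of carbon monoxide from a pyrrole-2,3-dione to an imidoylketene.

The drawn ring has five atoms: N4, C3, C10, C2 and C6. C6 carries O7 and is bonded to N4 and to C2, and N4 bears a methyl group. C10 bears the chlorine, C3 bears the trimethylsilylmethyl group, and C2 carries O8. N4-C6 breaks and C6-C2 breaks, so C6 leaves with O7 as carbon monoxide. On the open-chain side N4-C3 rises to a double bond, C2-C10 rises to a double bond, and C10-C3 drops to a single bond.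

The forecaster judged N4-C6 to be an amide bond stiffened by donation from the nitrogen lone pair. It expected both bonds to break in one concerted but unsymmetrical motion. It reasoned that C6-C2 should be well on its way to broken at the transition state, while N4-C6 would still be partly held by the amide conjugation. The nitrogen lone pair should then swing over to C3 as the carbon monoxide departs. The forecaster assumed that the chlorine and the trimethylsilylmethyl group would leave the breaking bonds untouched. It thought that conjugation of the C10-C3 fragment with C2 would stabilise the developing ketene. It judged the loss electronically uphill, because two strong sigma bonds would be traded for one new pi bond and the triple bond of the leaving molecule. The forecaster inferred a definite barrier from this balance. It expected a stretched C6-C2 bond and a shorter but clearly stretched N4-C6 bond. It concluded that the transition state should be central.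

The distances of the breaking bonds are the first thing to settle. In the ring the calculation has an N4-C6 distance of 1.39 Å at the reactant end of the path and a C6-C2 distance of 1.57 Å. The saddle point has an N4-C6 distance of 2.17 Å at the transition state. The forecast of 1.75 Å for N4-C6 is 0.42 Å shorter than the calculated value. Turning to the bond between the two carbonyl carbons, the same structure has a C6-C2 distance of 2.42 Å. The forecast of 2.05 Å for C6-C2 is 0.37 Å shorter than the calculated value.

The height of the climb is the next question. The level is ωB97M-V/def2-TZVP//B3LYP-D3(BJ)/def2-SVP in the gas phase and the energies are given in electronic energy, unless something else is named; a barrier is counted from the reactant at its lowest located minimum. The barrier in electronic energy above the reactant at its lowest located minimum in the gas phase, always with the saddle point and the minima on both sides as optimised at B3LYP-D3(BJ)/def2-SVP, comes to 51.7 kcal/mol at B3LYP-D3(BJ)/def2-SVP, 50.0 kcal/mol at M06-2X/def2-TZVP, 56.9 kcal/mol at PBE0-D3(BJ)/def2-TZVP, 58.2 kcal/mol at ωB97X-D/def2-SVP and 49.4 kcal/mol at ωB97M-V/def2-TZVP. The blind forecast of 35.0 kcal/mol for the barrier in electronic energy above the reactant at its lowest located minimum at ωB97M-V/def2-TZVP//B3LYP-D3(BJ)/def2-SVP in the gas phase lies 14.4 kcal/mol under the calculated value. Across the whole step the calculation arrives at a reaction energy of 38.7 kcal/mol in electronic energy between the separate, relaxed molecules of the two sides at ωB97M-V/def2-TZVP//B3LYP-D3(BJ)/def2-SVP in the gas phase. Going from the gas phase to the SMD (solvation model based on density) continuum model of toluene at B3LYP-D3(BJ)/def2-SVP, in electronic energy, raises the barrier, counted from the reactant at its lowest located minimum, by 5.7 kcal/mol. Going from the gas phase to the SMD (solvation model based on density) continuum model of acetonitrile at B3LYP-D3(BJ)/def2-SVP, in electronic energy, raises the barrier, counted from the reactant at its lowest located minimum, by 9.0 kcal/mol.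

The look of the transition state comes next, and the bond orders are of Wiberg's kind, in the IAO basis and the charges are IAO charges, at B3LYP-D3(BJ)/def2-SVP. The bond order of N4-C6 at the transition state, 0.27, is larger than that of C6-C2, 0.16. In the organic fragment the same structure shows a bond order of 1.70 for N4-C3 at the transition state, a bond order of 1.52 for C2-C10 and a bond order of 1.09 for C10-C3. The two carbon-oxygen bonds stand at a bond order of 2.35 for C6-O7 and a bond order of 2.04 for C2-O8. For the leaving carbon the path starts with C6 with a charge of 0.38 e at the reactant end of the path and reaches C6 with a charge of 0.15 e at the transition state. For the ring nitrogen it starts with N4 with a charge of -0.16 e at the reactant end of the path and reaches N4 with a charge of -0.26 e at the transition state. N4-C6 has made 78% of its change in bond order, and C6-C2 has made 81% of its change in bond order. On average the two breaking bonds stand at 80% of their change in bond order, with a synchronicity of 0.98 at the transition state. The blind forecast that the transition state would be central does not hold: this is a late transition state.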